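On the reactant side of `[H]/[N:7]=[C:9](\[CH:2]=[CH:5]/[NH2:6])[CH:8](C)O>>C[CH2:8]O.[H]/[N:6]=[CH:5]/[CH:2]=[C:9]=[NH:7]`, C8 carries a methyl group, a hydroxyl group and one hydrogen, and C9 next to it carries the imine nitrogen N7 and the alkene carbon C2. The class of this step gathers steps that start from one molecule, drawn from a public data set and recomputed alike, in each of which, as here, a carbon-hydrogen bond forms, a carbon-carbon bond breaks, a hydrogen-nitrogen bond breaks, a carbon-carbon single bond becomes a double bond, a carbon-nitrogen single bond becomes a double bond and a carbon-carbon double bond becomes a single bond. In the steps of one class the same bonds change and the same ones share an atom; the members have at most 9 non-hydrogen atoms.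

C2 is doubly bonded to C5, and C5 carries the amino group of N6, one of whose hydrogens is H6. Four bonds separate N6 from C8 along the chain. H6 passes from N6 to C8: C8-H6 forms and N6-H6 breaks. C8-C9 breaks as well, and the one molecule splits into two. Along the chain, N6-C5 rises to a double bond, C2-C5 drops to a single bond and C9-C2 rises to a double bond. At the saddle point six of the seven named atoms form a ring, and the seventh lies outside it. The products are ethanol, whose C8 now bears the former H6, and an open chain in which N6 is an imine nitrogen with one hydrogen and C9 bears double bonds to both C2 and N7.

Geometries from B3LYP-D3(BJ)/def2-SVP; on them electronic energies in the gas phase, barriers from the minimum at the reactant end of the path. This step's barrier is 71.9 kcal/mol at B3LYP-D3(BJ)/def2-SVP and 79.0 kcal/mol at ωB97M-V/def2-TZVP: it moves by +7.1 kcal/mol. The 30 steps of its class computed alike show +6.8 kcal/mol in the median for that change, eight of ten between +3.5 kcal/mol and +9.2 kcal/mol: this step lies inside that span. For a next step of this class computed alike, add the class's median to its barrier at B3LYP-D3(BJ)/def2-SVP and allow 3.3 kcal/mol either way for the barrier at ωB97M-V/def2-TZVP: of the steps counted, eight of ten or more bear that out. Left as it stands, this step's 71.9 kcal/mol at B3LYP-D3(BJ)/def2-SVP lies 7.1 kcal/mol from its barrier at ωB97M-V/def2-TZVP; once the median is added the distance is 0.3 kcal/mol (the sum: 78.7 kcal/mol): within the allowance. This step is itself among the 30 steps counted.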